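`FC(F)(F)[C@@H:3]([CH:7]=[CH2:1])[O:4][C:8]#[N:9]`

Six atoms make up the ring in which the bonds change: N9, C8, O4, C3, C7 and C1. In the reactant `C=C[C@@H](OC#N)C(F)(F)F`, labelled `FC(F)(F)[C@@H:3]([CH:7]=[CH2:1])[O:4][C:8]#[N:9]`, these six atoms form an open chain. At one end of the chain stands the terminal methylene carbon C1, doubly bonded to C7, which carries one hydrogen and is joined to C3. C3 is the stereogenic centre of the molecule: it bears one hydrogen, the trifluoromethyl group, the vinyl group made up of C7 and C1, and O4. O4 in turn bears the cyano group, whose carbon C8 is bound to the oxygen and triply bonded to N9, the terminal nitrogen at the other end of the chain.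

The two ends of the chain meet in the reaction: N9-C1 forms between the nitrogen and the methylene carbon, and O4-C3 breaks in the same step. The other four bonds of the ring change their order: C8-O4 rises to a double bond, C3-C7 rises to a double bond, N9-C8 drops to a double bond, and C7-C1 drops to a single bond.

The product `O=C=NC/C=C\C(F)(F)F`, labelled `FC(F)(F)/[CH:3]=[CH:7]\[CH2:1][N:9]=[C:8]=[O:4]`, is an isocyanate. Its nitrogen N9 is doubly bonded to C8, C8 is doubly bonded to O4, and O4 is now the terminal atom. N9 sits on C1, which has become a methylene group between N9 and C7. The trifluoromethyl group stays on C3, now a trigonal carbon at one end of the double bond to C7, and each of these two alkene carbons keeps its hydrogen. The trifluoromethyl group and C1 stand on the same side of that double bond. Reactant and product are isomers. This reaction's class has a card, which rests on 48 reactions of our own computing; each is, as drawn, a [3,3]-sigmatropic rearrangement of an allylic cyanate or thiocyanate to an isocyanate or isothiocyanate, and has a path that joins its two ends; all of them are computed here along the path that forms the new stereogenic double bond in the (Z) form, and start from an allyl cyanate or allyl thiocyanate. The level is ωB97M-V/def2-TZVP//B3LYP-D3(BJ)/def2-SVP in the gas phase, the energies are electronic, and a barrier counts from the minimum at the reactant end of the path. Eight of ten barriers of the card lie between 14.2 kcal/mol and 19.8 kcal/mol; the median is 17.6 kcal/mol. Tried on its own members, each left out in turn, the median of the others misses the calculated barrier by 2.0 kcal/mol on the mean; 67% of these estimates lie within two kcal/mol. Made without this reaction, the estimate is 17.6 kcal/mol. Computed for this reaction itself, the barrier is 19.3 kcal/mol. This barrier lies inside the span in which eight of ten of the card's barriers lie. At 1.7 kcal/mol too low, the estimate's miss is about as large as the card's mean error of 2.0 kcal/mol. At the saddle point, N9-C1 measures 2.40 Å to 2.65 Å in eight of ten of the card's reactions, 2.56 Å by the card's estimate and 2.38 Å in the calculation; O4-C3 measures 1.97 Å to 2.13 Å in eight of ten of the card's reactions, 2.05 Å by the card's estimate and 1.98 Å in the calculation. The saddle point is early, judged by how far the bond changes have come.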